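Start with the groups on the reacting atoms. In `C1CO[B:8]([CH2:5][CH:1]=[CH2:6])O1` the boron B8 carries two ring oxygens and the allyl chain, which is joined to it through the methylene carbon C5. Along that chain stands C1, a carbon with one hydrogen, and C1 is double-bonded to the terminal methylene carbon C6. The two ring oxygens are tied to each other by an ethylene bridge, and they are not among the atoms that react. In `FC(F)[CH:3]=[O:9]` the carbonyl carbon C3 carries one hydrogen and the difluoromethyl group, and O9 is its double-bonded oxygen.

What has to happen between these two molecules? C6-C3 forms and B8-O9 forms, while C5-B8 breaks. C1-C5 rises to a double bond, C6-C1 drops to a single bond, and O9-C3 drops to a single bond. Written out, the step is `C1CO[B:8]([CH2:5][CH:1]=[CH2:6])O1.FC(F)[CH:3]=[O:9]>>FC(F)[C@H:3]([CH2:6][CH:1]=[CH2:5])[O:9][B:8]1OCCO1`.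

Where, then, is the fork? Both paths make and break exactly these bonds. The fork lies in the shape of the ring. The six reacting atoms form a ring at the transition state: on one path this ring is a chair, leading to `[CH2:5]=[CH:1][CH2:6][C@H:3]([O:9][B:8]1OCCO1)C(F)F`, and on the other it is a boat, leading to `[CH2:5]=[CH:1][CH2:6][C@@H:3]([O:9][B:8]1OCCO1)C(F)F`. The two products as drawn are mirror images, but the hand of C3 is arbitrary: the reactants are achiral, so each path gives both enantiomers.

Which ring shape should carry the lower barrier? From the structures one would expect the chair to stagger the ring atoms and their substituents. The forecaster reasoned that the forming bonds and the breaking bond would stay relaxed in that geometry. It thought that the boat would force eclipsing along the ring. The forecaster argued that the boat would also push the difluoromethyl group toward the allyl fragment and the boron ring. It judged that the ring eclipsing and the place of this group would set the gap between the two shapes. The forecaster expected that the chair path would have the lower barrier, and it guessed a size for the gap.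

Barriers are counted from the separated molecules; unless something else is named they are given in electronic energy, in the gas phase, at ωB97M-V/def2-TZVP//B3LYP-D3(BJ)/def2-SVP. The blind forecast that the chair path would have the lower barrier holds: the barrier in electronic energy above the separated molecules at ωB97M-V/def2-TZVP//B3LYP-D3(BJ)/def2-SVP in the gas phase on the boat path, 10.6 kcal/mol, is higher than that on the chair path, 3.2 kcal/mol. On the size of the difference, the blind forecast of 5.0 kcal/mol for the gap by which the chair path would lie below the other, both barriers taken in electronic energy above the separated molecules at ωB97M-V/def2-TZVP//B3LYP-D3(BJ)/def2-SVP in the gas phase, came out 2.4 kcal/mol too small.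

What separates the two paths once both barriers are in hand? The chair path is favoured over the boat path, of the paths computed, and the barrier in electronic energy above the separated molecules at ωB97M-V/def2-TZVP//B3LYP-D3(BJ)/def2-SVP in the gas phase of the chair path lies 7.4 kcal/mol below that of the boat path. The calculation holds a second pair of barriers: the barrier in electronic energy above the separated molecules at B3LYP-D3(BJ)/def2-SVP in the gas phase on the boat path, 3.6 kcal/mol, is higher than that on the chair path, -2.2 kcal/mol. And the products? The reaction energy in electronic energy between the separate, relaxed molecules of the two sides at ωB97M-V/def2-TZVP//B3LYP-D3(BJ)/def2-SVP in the gas phase on the boat path, -48.9 kcal/mol, and that on the chair path, -48.9 kcal/mol, are about the same.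

What do the two transition states look like? The charges are IAO charges and the bond orders are of Wiberg's kind, in the IAO basis, at B3LYP-D3(BJ)/def2-SVP. Three distances describe each ring. For the new carbon-carbon contact, C6-C3 at the boat transition state, 2.37 Å, is shorter than that bond at the chair transition state, 2.47 Å. For the new boron-oxygen contact, B8-O9 at the boat transition state, 1.61 Å, is shorter than that bond at the chair transition state, 1.69 Å. For the old carbon-boron bond, C5-B8 at the boat transition state, 1.71 Å, is longer than that bond at the chair transition state, 1.66 Å.

Which changing bond has come the furthest on each path? B8-O9 is further along than C6-C3 at the boat transition state, and B8-O9 is further along than C5-B8 at the boat transition state. Turning to the chair, at the chair transition state, C6-C3 is less advanced than B8-O9, and at the chair transition state, B8-O9 is further along than C5-B8. The remaining pair in that ring is C6-C3 against C5-B8: C6-C3 and C5-B8 are about equally far along at the chair transition state. Along the reaction as a whole, the transition state is early in both paths.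

Do the atoms carry different charges at the two transition states? The two paths are about the same in the charge on C6, the charge on C5, the charge on B8, the charge on O9 and the charge on C3, all at the transition state.

And the C6-C3 distance at the transition state, how does it go with the barrier?

In this pair the lower barrier in electronic energy above the separated molecules at ωB97M-V/def2-TZVP//B3LYP-D3(BJ)/def2-SVP in the gas phase goes with the longer C6-C3 distance at the transition state.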